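`C[C:9]#[C:6]C.C1CC([S:8][OH:1])C1`

Let us start at the two carbons of the triple bond. C9 and C6 each carry one methyl group, and C9-C6 is the only link between these two reacting atoms. In the other molecule, S8 carries a four-membered carbon ring and O1, and O1 carries H1.

Here is the step as drawn: `C[C:9]#[C:6]C.C1CC([S:8][OH:1])C1>>C/[CH:9]=[C:6](\C)[S@:8](C1CCC1)=[O:1]`

Reading across the arrow, C9-H1 forms, C6-S8 forms, and O1-H1 breaks. C9-C6 is drawn triple on the left and double on the right, and S8-O1 goes from single to double. In the product as drawn, C6 holds a methyl group and S8, while C9 holds a methyl group and the former H1.

As drawn, from left to right, this step is a syn addition of a sulfenic acid to an alkyne over five centres, giving the vinyl sulfoxide.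

Two things are open on our board. How high is the saddle point that connects these structures? And how far apart do several levels stand for this one saddle point?

We take the saddle point and the minima on both sides as optimised at B3LYP-D3(BJ)/def2-SVP; every other level here is a single point on those structures. Energies are given in electronic energy at B3LYP-D3(BJ)/def2-SVP in the gas phase and a barrier is counted from the separated molecules, unless something else is named.

The calculation assigns this step a barrier of 10.8 kcal/mol at B3LYP-D3(BJ)/def2-SVP in the gas phase, in electronic energy, above the separated molecules. Between its two ends lies a -24.3 kcal/mol reaction energy at B3LYP-D3(BJ)/def2-SVP in the gas phase, in electronic energy, between the separate, relaxed molecules of the two sides.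

Next on the board is a change of basis set, with B3LYP-D3(BJ)/6-31G(d) as the single point. On the same structures, the step now carries a barrier of 10.7 kcal/mol at B3LYP-D3(BJ)/6-31G(d)//B3LYP-D3(BJ)/def2-SVP in the gas phase, in electronic energy, above the separated molecules. Its two ends are separated by a -28.8 kcal/mol reaction energy at B3LYP-D3(BJ)/6-31G(d)//B3LYP-D3(BJ)/def2-SVP in the gas phase, in electronic energy, between the separate, relaxed molecules of the two sides. Going from B3LYP-D3(BJ)/def2-SVP to B3LYP-D3(BJ)/6-31G(d)//B3LYP-D3(BJ)/def2-SVP, in electronic energy in the gas phase, moves the barrier, counted from the separated molecules, by 0.1 kcal/mol: the two values count as about the same.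

Our remaining entry is one more single point on those structures. What number does it put on the saddle point? The answer is a barrier of 18.2 kcal/mol at B3LYP/def2-SVP//B3LYP-D3(BJ)/def2-SVP in the gas phase, in electronic energy, above the separated molecules. For the two ends, the same single points yield a -15.9 kcal/mol reaction energy at B3LYP/def2-SVP//B3LYP-D3(BJ)/def2-SVP in the gas phase, in electronic energy, between the separate, relaxed molecules of the two sides. Finally, going from B3LYP-D3(BJ)/def2-SVP to B3LYP/def2-SVP//B3LYP-D3(BJ)/def2-SVP, in electronic energy in the gas phase, raises the barrier, counted from the separated molecules, by 7.4 kcal/mol.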